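Four bonds between labelled atoms are at issue in the reaction `CC=[C:5]=[O:4].CO[C:3](C)=[C:2]=O>>C/C=[C:5]1/[O:4][C:2](=O)[C@@:3]1(C)OC`. The step drawn here, read from left to right, is a [2+2] cycloaddition of two ketenes to a 4-alkylidene beta-lactone (the diketene type). C3-C5 and C2-O4 are the two new bonds. C3-C2 drops to a single bond, and C5-O4 drops to a single bond, so each of these two atom pairs stays linked in the product. The molecule `CC=[C:5]=[O:4]` is methylketene. Its central carbon, C5, bears no hydrogen and has two double bonds: one to O4 and one to an unlabelled carbon, which carries a methyl group and a hydrogen. The molecule `CO[C:3](C)=[C:2]=O` is also a ketene, with a central carbon, C2, that is double-bonded to C3 and to an unlabelled oxygen. C3 is the terminal carbon of this ketene and bears a methyl group and a methoxy group, with no hydrogen. The reacting double bond of the first molecule is therefore its carbon-oxygen bond, and that of the second molecule is its carbon-carbon bond. C3-C5 links the terminal carbon of one ketene to the central carbon of the other, while C2-O4 links the oxygen of the first ketene to the central carbon of the second. The product `C/C=[C:5]1/[O:4][C:2](=O)[C@@:3]1(C)OC` contains a new four-membered ring of C3, C5, O4 and C2. In it, C3 is a stereocentre bearing the methyl and methoxy groups, C2 keeps its unlabelled oxygen as a carbonyl group outside the ring, and C5 keeps its double bond to the unlabelled carbon, drawn with the methyl group trans to O4. In this class two molecules meet at the saddle point; level, geometries and harmonic frequencies: B3LYP-D3(BJ)/def2-SVP; ideal gases, 298.15 K, 1 atm each; barriers count from the separated molecules. From electronic to Gibbs free energy a barrier adds three changes: zero-point energy, thermal enthalpy, and entropy times minus the temperature. In electronic energy 13.1 kcal/mol, in free energy 27.7 kcal/mol: this reaction's correction comes to +14.6 kcal/mol. Two molecules become one unit at the saddle point, so free motion turns into vibration: the entropy term alone comes to +14.1 kcal/mol. In the 272 reactions counted for this class the median correction is +14.0 kcal/mol, four in five from +13.1 kcal/mol to +14.9 kcal/mol; here it lies inside that range. Among these reactions a correction of +14.0 kcal/mol brought the electronic barrier to the one in free energy, within a margin of 0.9 kcal/mol, in at least four cases in five. For this reaction the sum is 27.1 kcal/mol, the computed barrier 27.7 kcal/mol: a gap of 0.6 kcal/mol, inside the margin.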